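Which bonds change in the step `CC(=O)[C:8]1=[C:6](Cl)[C@H:5]2CC[C@@H:4]1[C:2]2=[O:1]>>CC(=O)[C:8]1=[CH:4]CC[CH:5]=[C:6]1Cl.[C-:2]#[O+:1]`, and how high is its barrier? The step drawn here, read from left to right, is a cheletropic loss of carbon monoxide from a cyclic ketone to a diene. The carbonyl carbon C2, double-bonded to O1, is flanked by the ring carbons C4 and C5, and each of these carries one hydrogen. C5 is bonded to C6, which bears a chlorine atom. C4 is bonded to C8, which bears an acetyl group. A chain of two methylene groups also links C4 to C5. The reactant is a bicyclic ketone in which C2 forms a one-atom bridge across a six-membered ring made up of C4, C8, C6, C5 and the two methylene carbons. Two bonds break, C5-C2 and C4-C2, and C2 leaves with O1 as carbon monoxide. C2-O1 rises to a triple bond, drawn with a formal negative charge on C2 and a formal positive charge on O1. In the diene, C5-C6 rises to a double bond and C8-C4 rises to a double bond, while C6-C8 drops to a single bond. The structures are the gas-phase ones throughout, and a solvent model is laid on them in single-point calculations; barriers are heights above the reactant at its lowest located minimum; all barriers rest on electronic energies from B3LYP-D3(BJ)/def2-SVP. The barrier of this step is 35.9 kcal/mol in the gas phase, 36.7 kcal/mol in a conductor-like polarizable continuum model of toluene; that makes a shift of +0.8 kcal/mol. Looking at all 453 counted steps of this class, eight of ten shifts lie from +0.6 kcal/mol to +1.4 kcal/mol, around a median of +1.1 kcal/mol; this step belongs to those counted and lies within that span. Should a further step of the class come up, add 1.1 kcal/mol to its barrier in the gas phase to estimate the one in the conductor-like model of toluene, in most cases within 0.5 kcal/mol (so far does the span reach from its median); the margin tells how well the one medium's barrier can stand in for the other's, nothing on the continuum model's accuracy. With this step's own numbers the rule reads 35.9 kcal/mol plus 1.1 kcal/mol, or 37.0 kcal/mol, and the calculation in the conductor-like model of toluene has 36.7 kcal/mol, a distance of 0.3 kcal/mol, inside the margin; without the 1.1 kcal/mol of the rule the gap is 0.8 kcal/mol.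

How often such an estimate holds was counted on some computed cases of the class; for further cases it may hold less often.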